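For `C[C:4](=O)[NH:3][CH:6]=O>>C[CH:4]=O.O=[C:6]=[NH:3]`, which bonds have to change, and how far does the barrier of this step depend on the kind of calculation?

C4-H6 has to be made, and C6-H6 and C4-N3 have to be broken. Its class: steps of two public data sets, computed anew, in which bonds between the same elements form, break and change their order in the same pattern.

Let us take the reactant atom by atom. It is `C[C:4](=O)[NH:3][CH:6]=O`, an imide: a nitrogen, N3, stands between two carbonyl carbons and keeps one hydrogen of its own. C4 is the acetyl carbon; it carries a methyl group and a doubly bonded oxygen, and its third neighbour is N3. C6 is the formyl carbon; it carries a doubly bonded oxygen, N3 and the hydrogen H6. Both bonds from N3 to carbon are drawn single in the reactant.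

The methyl group, the two oxygens and the hydrogen on N3 stay on the atoms that carry them. H6 is the one atom that changes its partner: it leaves C6 and arrives at C4. C4-N3 breaks, and with that the one molecule becomes two. N3-C6 rises to a double bond. At the saddle point the reacting atoms form a ring of four atoms, running C4, N3, C6, H6.

The products are `C[CH:4]=O`, acetaldehyde, in which C4 bears the former H6 in place of N3, and `[NH:3]=[C:6]=O`, isocyanic acid, in which C6 bears no hydrogen and has double bonds to N3 and to its oxygen.

Barriers from the minimum at the reactant end of the path, in electronic energy, in the gas phase, on geometries optimised at B3LYP-D3(BJ)/def2-SVP. 75.5 kcal/mol at M06-2X/def2-TZVP, 74.0 kcal/mol at ωB97M-V/def2-TZVP: this step's barrier moves by -1.5 kcal/mol between the two. Its class, 86 steps computed alike, has a median of -1.1 kcal/mol for that change, with eight of ten from -2.0 kcal/mol to -0.3 kcal/mol: this step lies inside that span. In eight of ten or more of these steps the class's median, added to the barrier at M06-2X/def2-TZVP, gave the barrier at ωB97M-V/def2-TZVP to within 0.9 kcal/mol: on a next step of the class computed alike allow for that much. On this step itself 75.5 kcal/mol with the median added gives 74.4 kcal/mol, 0.4 kcal/mol from the 74.0 kcal/mol at ωB97M-V/def2-TZVP: within that allowance; without the median added the miss is 1.5 kcal/mol; this step is one of the 86 steps counted.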